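In `CC[C@@H]1[C@@H]([N+](=O)[O-])[C@:9]2(C)[N:1]=[N:5][C@H:4]1[N:7]=[N:8]2>>CC[C@@H]1[C@@H]([N+](=O)[O-])[C:9](C)=[N:1][N:5]=[CH:4]1.[N:7]#[N:8]` two bonds have to break, C9-N8 and N7-C4, and no bond has to be made between atoms that are not already joined. Everything else is a change of order among atoms that stay bonded: C9-N1 and C4-N5 rise to double bonds, N5-N1 drops to a single bond, and N8-N7 rises to a triple bond.

Read the left-hand structure as a cage. C9 and C4 are the two bridgeheads, and three bridges run between them. One bridge is the pair N1 and N5, joined by a double bond. A second is the pair N7 and N8, also joined by a double bond. The third is a pair of carbons, one carrying the nitro group and the other the ethyl group. C9 carries the methyl group and is joined to the nitro-bearing carbon; C4 carries a hydrogen and is joined to the ethyl-bearing carbon. Any two bridges close a six-membered ring with the bridgeheads, so the cage has three such rings.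

Now cut the N7 and N8 bridge at both of its ends. That pair comes away as dinitrogen, a separate molecule. What remains is a single six-membered ring of C9, N1, N5, C4 and the two carbons of the third bridge. C9 and C4 each end up with three neighbours in place of four. The two double bonds of the new ring sit at C9-N1 and C4-N5, linked through N5-N1.

For a chemist planning this, the practical question is plain: how high is the barrier to getting N7 and N8 out of the cage?

Each number in a solvent rests on single points at the gas-phase geometries, in electronic energy at B3LYP-D3(BJ)/def2-SVP, and is set against the gas phase; the barrier is counted from the minimum at the reactant end of the path; up to 0.5 kcal/mol counts as about the same. For breaking C9-N8 and N7-C4, the calculation finds a barrier of 8.8 kcal/mol in the gas phase. In acetonitrile the conductor-like model raises the barrier by 0.3 kcal/mol and SMD raises it by 0.6 kcal/mol: the first counts as about the same as in the gas phase. In toluene the conductor-like model raises the barrier by 0.2 kcal/mol and SMD raises it by 0.3 kcal/mol: both count as about the same as in the gas phase. The nitro-bearing and ethyl-bearing carbons keep all their substituents from the left-hand structure to the right-hand one. Between the two solvents in the conductor-like model the barrier differs by 0.1 kcal/mol, which counts as about the same. Charges are IAO charges. The labelled atoms are, as drawn, the bridgehead carbons C9 and C4 and the four nitrogens N1, N5, N7 and N8; at them C9-N8 and N7-C4 break, C9-N1 and C4-N5 rise to double bonds, N5-N1 drops to a single bond and N8-N7 rises to a triple bond. Signs aside, the labelled atoms bear about as much charge at the transition state as at the reactant end of the path. In every 100 steps computed alike whose labelled atoms bear about as much charge, signs aside, at the transition state, acetonitrile in the conductor-like model lowers the barrier in 54, raises it in 13 and leaves it about the same in 33: this step belongs to the 33 with about the same barrier; in SMD acetonitrile raises this step's barrier.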